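In `CC(=O)[NH:2][CH:8]=[CH2:9]>>CC(=O)[N@@H+:2]1[CH2:9][CH-:8]1` an acetyl group and one hydrogen sit on N2, and the third bond of N2 goes to C8, the inner carbon of a vinyl group whose terminal carbon is C9. The steps classed with this one are steps that start from one molecule, taken from a public data set and computed anew; they share one pattern of bonds with it: a carbon-nitrogen bond forms and a carbon-carbon double bond becomes a single bond. Membership goes by the changing bonds and by which of them share an atom, not by what else the molecule bears; the largest member has 10 non-hydrogen atoms. The reactant `[CH2:9]=[CH:8][NH:2]C(C)=O` is an amide whose nitrogen carries the vinyl group directly, and no atom in it bears a formal charge. C8 holds one hydrogen and C9 holds two. The nitrogen reaches across to the terminal carbon of the group it carries. N2 and C9 sit one atom apart in the reactant, with C8 between them. N2-C9 forms, and C8-C9 drops to a single bond. At the saddle point N2, C8 and C9 form a ring of three atoms. The product `CC(=O)[N@H+:2]1[CH-:8][CH2:9]1` has as its new feature a ring of three atoms, one nitrogen and two carbons. In it N2 bears the acetyl group, its hydrogen and a formal positive charge, C8 bears one hydrogen and a formal negative charge, and C9 is a methylene. Electronic energies in the gas phase, barriers from the minimum at the reactant end of the path; both levels on geometries from B3LYP-D3(BJ)/def2-SVP. This step's barrier reads 85.8 kcal/mol at M06-2X/def2-TZVP and 85.1 kcal/mol at ωB97M-V/def2-TZVP, a move by -0.7 kcal/mol. The class's own record, 96 steps computed alike: a median move of -1.2 kcal/mol, eight of ten from -2.0 kcal/mol to 0.0 kcal/mol: this step lies inside that span. For a next step of this class computed alike: add the class's median to the barrier at M06-2X/def2-TZVP and allow for 1.2 kcal/mol: in eight of ten or more of these steps the sum lay that near the barrier at ωB97M-V/def2-TZVP. For this step the sum of 85.8 kcal/mol and the median is 84.6 kcal/mol; the barrier at ωB97M-V/def2-TZVP is 85.1 kcal/mol, 0.5 kcal/mol away, within the allowance; without the median the distance is 0.7 kcal/mol. This step is itself among the 96 steps counted.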